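On seeing `c1c(nc(NC(=O)NS(c2c(COC[C:5]#[CH:3])ccs2)(=O)=O)nc1OC)OC.C1CC(CCC1)[N:8]=[N+:9]=[N-:2]>>O(C)c1nc(NC(NS(c2sccc2COC[c:5]2[n:8]([n:9][n:2][cH:3]2)C2CCCCC2)(=O)=O)=O)nc(OC)c1`, the forecaster reasoned that both new bonds should form in one step. In kind, the step is a cycloaddition of an azide to a terminal alkyne that gives the 1,5-triazole. The forecaster was shown the drawings, the changing bonds, the method and what was asked, but no number. As drawn, C3-N2 and C5-N8 form; C5 carries the ether methylene, C3 its hydrogen, and N8 the cyclohexyl ring. The product holds a five-membered ring with three adjacent nitrogens. Two questions arise from these structures: how high the barrier is, and how long each new bond is at the saddle point.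

The forecaster assumed a thermal reaction with no metal involved. The forecaster thought that the propargylic ether oxygen would withdraw only slightly by induction. The forecaster reasoned that the sulfonylurea and pyrimidine parts were too remote to influence the reacting atoms. The barrier should therefore be that of a simple unactivated pair of azide and alkyne. The azide would have to bend strongly, and the alkyne would have to bend away from linearity. The forecaster expected this cost to be only partly repaid by early bond formation. Contact between the cyclohexyl group and the propargylic substituent was thought to raise the barrier slightly.

The forecaster argued that N8 would carry much of the azide's reactive orbital density and would bend toward the alkyne. On that count C5-N8 should be the shorter new bond, and C3-N2 should be the longer. Contact between the two substituents should stretch C5-N8 a little. The open terminal carbon should let N2 approach more easily, and the gap between the two bonds should narrow. The forecaster concluded that C5-N8 would remain slightly the shorter of the two.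

Both geometries and energies were obtained with OrbMol v2, which is a neural network potential. The potential mimics ωB97M-V with def2-TZVPD. A small network taught on like steps at the potential's target DFT level corrected both geometries and energies. Values are gas-phase electronic energy, counted from the partners' complex. The calculation yields a 25.7 kcal/mol barrier. The blind forecast of 23.0 kcal/mol for the barrier was 2.7 kcal/mol too low. The step as drawn comes with a -69.6 kcal/mol reaction energy, from one end of the path to the other. The start is one located arrangement of the partners, in one conformer, which need not be the lowest.

GFN2-xTB yielded charges and Wiberg bond orders. The two new bonds show a C3-N2 bond order of 0.29 at the saddle point and a C5-N8 bond order of 0.22. The bonds of the alkyne and the azide show a C3-C5 bond order of 2.59 and an N9-N2 bond order of 2.03. For comparison, the new bonds appear as C3-N2 measuring 1.35 Å at the path's product end and C5-N8 measuring 1.36 Å at the end of the path. Against these stands C3-N2 measuring 2.11 Å at the saddle. The forecast of 2.17 Å for C3-N2 lay 0.06 Å too long. C5-N8 at the transition state, 2.20 Å, is longer than C3-N2, 2.11 Å. The blind guess of 2.07 Å for C5-N8 at the transition state proved 0.13 Å too short. Not drawn is a hydrogen bond at the end, from a hydrogen on nitrogen to N2.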